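Question: for the step `C[CH:8]1C[C:7]1(C)[CH3:3].N[CH:2]=[O:4]>>C[CH:8](C[C:7](C)=[CH2:3])[CH:2](N)[OH:4]`, how high is the barrier and what does the transition state look like?

Answer. The forecaster could see the structures, the bonds that change, the level and the medium; it could see no number of the calculation. Partner A is `C[CH:8]1C[C:7]1(C)[CH3:3]`, which bears H3, C3, C7 and C8, and partner B is `N[CH:2]=[O:4]`, which bears C2 and O4. In partner A a ring of three carbons carries two methyl groups on C7, one of them being C3, and one methyl group on C8. In partner B, C2 bears an amino group and is doubly bonded to O4. Two bonds break, C3-H3 and C7-C8, and two form, C8-C2 and H3-O4. C7-C3 rises to a double bond and C2-O4 drops to a single bond.

The forecaster reasoned that the ring bond C7-C8 would play the part of the double bond in an ene reaction, with six atoms in one cyclic array. It reasoned that a methyl carbon-hydrogen bond would have to be broken. It thought that the electrons of the ring bond would be poorly aligned for overlap with C2. The forecaster argued that the amino group would weaken C2 as an electrophile and, mistakenly, that it would make O4 a reluctant acceptor of H3, when in fact it makes that oxygen more basic. It expected some help from the opening of the ring and from the tertiary character of C7. From these costs the forecaster inferred a figure for the barrier. The forecaster pictured C7-C8 stretched past its normal length and C8-C2 still long. The forecaster assumed that breaking and making would be equally advanced, and it concluded that the transition state would be central.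

In the calculation, energies are given in electronic energy at B3LYP-D3(BJ)/def2-SVP in the gas phase, unless something else is named, and a barrier is counted from the complex of the two partners. The step has a barrier of 68.2 kcal/mol in electronic energy above the complex of the two partners at B3LYP-D3(BJ)/def2-SVP in the gas phase. The blind forecast of 52.0 kcal/mol for the barrier in electronic energy above the complex of the two partners at B3LYP-D3(BJ)/def2-SVP in the gas phase was 16.2 kcal/mol too low. Next comes a 9.2 kcal/mol reaction energy in electronic energy between the minima at the two ends of the path at B3LYP-D3(BJ)/def2-SVP in the gas phase. The saddle point has a single imaginary frequency of 1393i cm-1, and the path has a single stage. Of the stretching of the four forming and breaking bonds in the imaginary mode, H3-O4 makes up 51%, and of the stretching of the four forming and breaking bonds in the imaginary mode, C3-H3 makes up 48%.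

The geometry comes next, beginning with the new bond between the partners. The optimised structure has a C8-C2 distance of 2.23 Å at the transition state. The forecast of 2.15 Å for C8-C2 was 0.08 Å too short, which counts as a hit. The ring bond of partner A is the second distance to read. It runs from a C7-C8 distance of 1.53 Å at the reactant end of the path to a C7-C8 distance of 2.15 Å at the transition state. The forecast of 2.05 Å for C7-C8 was 0.10 Å too short, which counts as a hit. H3 travels between C3 and O4 in this step. The saddle point places it with a C3-H3 distance of 1.33 Å and an H3-O4 distance of 1.25 Å.

The remaining question is how far each bond has changed. For this, by bond order is meant the Wiberg bond order in the IAO basis, by charge the IAO charge. Among the forming bonds, C8-C2 has covered 44% of the way to its product bond order at the transition state, and H3-O4 has covered 47% of the way to its product bond order. Among the breaking bonds, C7-C8 has covered 65% of the way to its product bond order, and C3-H3 has covered 53% of the way to its product bond order. The four forming and breaking bonds have made 52% of their change in bond order on average, with a synchronicity of 0.91 at the transition state. The blind forecast that the transition state would be central holds: the transition state is central.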